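`C/[N:6]=[CH:3]/[O:9][c:2]1cccc(C#N)c1`

I start with the atoms. C2 is a carbon of a benzene ring, and the ring carries a cyano group meta to C2. O9 sits on C2 and links it to C3. C3 bears one hydrogen. N6 is double-bonded to C3 and carries a methyl group. Here is the step as drawn: `C/[N:6]=[CH:3]/[O:9][c:2]1cccc(C#N)c1>>C[N:6]([CH:3]=[O:9])[c:2]1cccc(C#N)c1`. The step drawn here, read from left to right, is a Chapman rearrangement.

I read the changes off the two sides. C2-N6 forms. C2-O9 breaks. O9-C3 rises to a double bond. C3-N6 drops to a single bond. The methyl group stays on N6, and the cyano group stays on the ring.

I take the saddle point of this step and the minima on both sides as optimised at B3LYP-D3(BJ)/def2-SVP in gas phase. Every other level is a single point on those geometries. Three things are open. How high is the saddle point? How far does that number differ from level to level? What does the reaction energy come to at each level?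

I fix my reference now: what follows is electronic energy at B3LYP-D3(BJ)/def2-SVP in the gas phase, with each barrier counted from the reactant at its lowest located minimum, wherever nothing else is named. The step has a barrier that comes to 44.0 kcal/mol above the reactant at its lowest located minimum, in electronic energy at B3LYP-D3(BJ)/def2-SVP in the gas phase.

Now the other levels, one at a time. First among them, the step carries a barrier that comes to 44.5 kcal/mol above the reactant at its lowest located minimum, in electronic energy at B3LYP/def2-SVP//B3LYP-D3(BJ)/def2-SVP in the gas phase. Next comes a barrier that comes to 47.3 kcal/mol above the reactant at its lowest located minimum, in electronic energy at M06-2X/6-31G(d)//B3LYP-D3(BJ)/def2-SVP in the gas phase. Then I write down a barrier that comes to 41.2 kcal/mol above the reactant at its lowest located minimum, in electronic energy at PBE0-D3(BJ)/def2-TZVP//B3LYP-D3(BJ)/def2-SVP in the gas phase. The calculation also has a barrier that comes to 43.1 kcal/mol above the reactant at its lowest located minimum, in electronic energy at ωB97X-D/6-311+G(d,p)//B3LYP-D3(BJ)/def2-SVP in the gas phase. I close this list with a barrier that comes to 43.4 kcal/mol above the reactant at its lowest located minimum, in electronic energy at ωB97X-D/def2-TZVP//B3LYP-D3(BJ)/def2-SVP in the gas phase.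

Now the reaction energies, in the same order. The step has a reaction energy that comes to -20.5 kcal/mol between the reactant and the product, each at its lowest located minimum, in electronic energy at B3LYP-D3(BJ)/def2-SVP in the gas phase. Beside it I set a reaction energy that comes to -18.8 kcal/mol between the reactant and the product, each at its lowest located minimum, in electronic energy at B3LYP/def2-SVP//B3LYP-D3(BJ)/def2-SVP in the gas phase. Next comes a reaction energy that comes to -18.6 kcal/mol between the reactant and the product, each at its lowest located minimum, in electronic energy at M06-2X/6-31G(d)//B3LYP-D3(BJ)/def2-SVP in the gas phase. Then I write down a reaction energy that comes to -21.0 kcal/mol between the reactant and the product, each at its lowest located minimum, in electronic energy at PBE0-D3(BJ)/def2-TZVP//B3LYP-D3(BJ)/def2-SVP in the gas phase. The calculation also has a reaction energy that comes to -22.1 kcal/mol between the reactant and the product, each at its lowest located minimum, in electronic energy at ωB97X-D/6-311+G(d,p)//B3LYP-D3(BJ)/def2-SVP in the gas phase. I close this list with a reaction energy that comes to -21.2 kcal/mol between the reactant and the product, each at its lowest located minimum, in electronic energy at ωB97X-D/def2-TZVP//B3LYP-D3(BJ)/def2-SVP in the gas phase.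

One job remains: I hold each barrier against the level of the geometry, keeping the same order. I begin here: in electronic energy in the gas phase, the change from B3LYP-D3(BJ)/def2-SVP to B3LYP/def2-SVP//B3LYP-D3(BJ)/def2-SVP moves the barrier, counted from the reactant at its lowest located minimum, by 0.5 kcal/mol: the two values count as about the same. Next, in electronic energy in the gas phase, the change from B3LYP-D3(BJ)/def2-SVP to M06-2X/6-31G(d)//B3LYP-D3(BJ)/def2-SVP raises the barrier, counted from the reactant at its lowest located minimum, by 3.3 kcal/mol. Then, in electronic energy in the gas phase, the change from B3LYP-D3(BJ)/def2-SVP to PBE0-D3(BJ)/def2-TZVP//B3LYP-D3(BJ)/def2-SVP lowers the barrier, counted from the reactant at its lowest located minimum, by 2.8 kcal/mol. After that, in electronic energy in the gas phase, the change from B3LYP-D3(BJ)/def2-SVP to ωB97X-D/6-311+G(d,p)//B3LYP-D3(BJ)/def2-SVP moves the barrier, counted from the reactant at its lowest located minimum, by 0.9 kcal/mol: the two values count as about the same. Last, in electronic energy in the gas phase, the change from B3LYP-D3(BJ)/def2-SVP to ωB97X-D/def2-TZVP//B3LYP-D3(BJ)/def2-SVP moves the barrier, counted from the reactant at its lowest located minimum, by 0.6 kcal/mol: the two values count as about the same.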